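`C[C:9]1=[C:1](c2ccccc2)[C@:11]2(Cl)[C:2](=O)[O:8][C@H:10]1[CH:7]=[CH:6]2`

The question is how high the barrier of this step is, and from which zero and at which level that height is counted.

C11 carries the chlorine and is bonded to the carbonyl carbon C2, and its neighbour C1 carries the phenyl group. C10 carries one hydrogen and is bonded to the oxygen O8, and its neighbour C9 carries the methyl group. C2 and O8 form the bridge between C11 and C10. C1 and C9 are joined by a double bond, as are C6 and C7. The step as drawn is `C[C:9]1=[C:1](c2ccccc2)[C@:11]2(Cl)[C:2](=O)[O:8][C@H:10]1[CH:7]=[CH:6]2>>O=[C:2]=[O:8].C[c:9]1[cH:10][cH:7][cH:6][c:11](Cl)[c:1]1-c1ccccc1`.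

The step drawn here, read from left to right, is a retro-Diels-Alder loss of carbon dioxide from the bicyclic adduct of a 2-pyrone and an alkyne.

The bonds that break are C11-C2 and C10-O8. The bridge leaves as carbon dioxide, and C1, C9, C10, C7, C6 and C11 remain as a benzene ring that bears the chlorine, the phenyl group and the methyl group.

From these structures the forecaster reasoned that the new benzene ring and the very stable carbon dioxide would give a large driving force. It expected the reaction energy to be strongly negative. The forecaster argued that the forming benzene ring would already help both bonds break at the saddle point, so the barrier should be reduced. The chlorine on C11 should lend its lone pairs to developing positive character at that carbon. The phenyl group on C1 should extend conjugation in the forming ring. Both effects should lower the barrier slightly, and the methyl group on C9 should have little effect.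

The height needs a convention. Barriers are counted from the reactant at its lowest located minimum; unless something else is named they are given in electronic energy, in the gas phase, at ωB97M-V/def2-TZVP//B3LYP-D3(BJ)/def2-SVP. On that footing the calculation gives a barrier of 19.1 kcal/mol in electronic energy above the reactant at its lowest located minimum at ωB97M-V/def2-TZVP//B3LYP-D3(BJ)/def2-SVP in the gas phase. The blind forecast of 26.0 kcal/mol for the barrier in electronic energy above the reactant at its lowest located minimum at ωB97M-V/def2-TZVP//B3LYP-D3(BJ)/def2-SVP in the gas phase came out 6.9 kcal/mol too high.

A second starting point gives a barrier of 19.1 kcal/mol in electronic energy above the minimum at the reactant end of the path at ωB97M-V/def2-TZVP//B3LYP-D3(BJ)/def2-SVP in the gas phase.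

Next comes the level of theory. Keeping the structures of the saddle point and of the minima on both sides as B3LYP-D3(BJ)/def2-SVP gave them, the barrier in electronic energy above the reactant at its lowest located minimum in the gas phase is 14.1 kcal/mol at B3LYP-D3(BJ)/def2-SVP, 14.1 kcal/mol at B3LYP/6-31G(d), 19.1 kcal/mol at M06-2X/6-311+G(d,p) and 19.1 kcal/mol at ωB97M-V/def2-TZVP. Each level can then be set against the level of the geometry. Going from B3LYP-D3(BJ)/def2-SVP to B3LYP/6-31G(d)//B3LYP-D3(BJ)/def2-SVP, in electronic energy in the gas phase, moves the barrier, counted from the reactant at its lowest located minimum, by 0.0 kcal/mol, which counts as about the same. Likewise, going from B3LYP-D3(BJ)/def2-SVP to M06-2X/6-311+G(d,p)//B3LYP-D3(BJ)/def2-SVP, in electronic energy in the gas phase, raises the barrier, counted from the reactant at its lowest located minimum, by 5.0 kcal/mol.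

The step leads to carbon dioxide and the benzene ring. The path closes with a -48.8 kcal/mol reaction energy in electronic energy between the minima at the two ends of the path at ωB97M-V/def2-TZVP//B3LYP-D3(BJ)/def2-SVP in the gas phase. It also carries a -54.1 kcal/mol reaction energy in electronic energy between the minima at the two ends of the path at B3LYP-D3(BJ)/def2-SVP in the gas phase. The calculation finds a -45.2 kcal/mol reaction energy in electronic energy between the separate, relaxed molecules of the two sides at ωB97M-V/def2-TZVP//B3LYP-D3(BJ)/def2-SVP in the gas phase. The blind forecast of -38.0 kcal/mol for the reaction energy in electronic energy between the separate, relaxed molecules of the two sides at ωB97M-V/def2-TZVP//B3LYP-D3(BJ)/def2-SVP in the gas phase came out 7.2 kcal/mol too high.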